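At the reactant end of the path, before any bond has started to change, everything is still one closed bicycle, and the whole reaction is this: `CC[C@H]1[C@H](C=O)[C@@H:7]2[CH:3]=[N:5][C@@:2]1(C)[N:6]=[N:9]2>>CC[C@H]1[C@H](C=O)[CH:7]=[CH:3][N:5]=[C:2]1C.[N:9]#[N:6]`.

The step drawn here, read from left to right, is a retro-Diels-Alder loss of dinitrogen from the bicyclic adduct of an azine and an alkene.

Keep the reactant straight, because it is easy to misread. C2 and C7 are the two bridgehead atoms, and three links of two atoms each join them. One link is the nitrogen pair, N6 double-bonded to N9, with N6 on C2 and N9 on C7. The second is N5 double-bonded to C3, with N5 on C2 and C3 on C7. The third is a pair of saturated carbons without labels, one on C2 and one on C7. Every ring that runs through both bridgeheads therefore has six atoms.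

Now the substituents. C2 has no hydrogen: it carries a methyl group, and its other three bonds go to N5, N6 and the ring carbon bearing the ethyl group. C7 carries one hydrogen, and its other three bonds go to C3, N9 and the ring carbon bearing the formyl group. C3 carries one hydrogen as well. The ethyl-bearing and formyl-bearing carbons are bonded to each other, and each has one hydrogen of its own. Neither the ethyl group nor the formyl group stands on a reacting atom: the ethyl group sits on the neighbour of C2, the formyl group on the neighbour of C7.

Two bonds break: C2-N6 and N9-C7. With them gone, the nitrogen pair leaves as dinitrogen, `[N:9]#[N:6]`. No two atoms become newly connected anywhere in the step. N6-N9 rises to a triple bond. C2-N5 rises to a double bond, C3-N5 drops to a single bond, and C7-C3 rises to a double bond.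

The organic product is `CC[C@@H]1[C:2](C)=[N:5][CH:3]=[CH:7][C@H]1C=O`, one six-membered ring made of N5, C2, C7, C3 and the two carbons bearing ethyl and formyl. Its carbon-nitrogen double bond lies between N5 and C2, with the methyl group still on C2. Its carbon-carbon double bond lies between C3 and C7, with the hydrogen still on C7. The two breaking bonds start from unlike carbons: C2 holds a methyl group and N5, while C7 holds a hydrogen and C3.

A bond's progress is the share made of its change in Wiberg bond order from end to end of the path; the energies, electronic, in the gas phase, at B3LYP-D3(BJ)/def2-SVP, count from the minimum at the reactant end of the path.

The barrier comes to 6.5 kcal/mol, the reaction energy to -33.3 kcal/mol.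

The saddle point has C2-N6 at 1.79 Å (bond order 0.58) and N9-C7 at 1.84 Å (bond order 0.58).

38%: so far, on the mean, the two breaking bonds have come at the saddle point; over 376 steps of the class, computed alike, the median is 39%, and the middle eight tenths run from 36% to 42%: this step lies inside that span.

Cut in two at their median reaction energy, -35.3 kcal/mol, these steps stand so: the more downhill half has its saddle points at a median of 38%, the other half at 39%: within a point of each other: in this class the two halves do not part; this step is of the less downhill half.

Three classes, computed alike and ordered by their median reaction energies, each with that median and, behind it, the median of how far the bonds have come at its saddle points: this step's class, 376 steps: -35.3 kcal/mol, 39%; a 1,3-shift of boron from carbon to oxygen in an alpha-boryl ketone, 65 steps: -15.1 kcal/mol, 51%; a 1,3-shift of a silyl group from carbon to oxygen, 171 steps: -7.8 kcal/mol, 54%.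

A next step of this step's class has 3 points to allow for around the class's median: eight of ten or more of its steps keep within that.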